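At the reactant end of the path, before any bond has started to change, two molecules stand as partners: the unsymmetrical carbodiimide `CN=C=NC(F)(F)F` and acetic acid `CC(=O)O`. With the reacting atoms labelled, the whole change as drawn is `C[N:1]=[C:6]=NC(F)(F)F.C[C:9](=[O:4])[OH:3]>>C[NH:1]/[C:6](=N/C(F)(F)F)[O:4][C:9](C)=[O:3]`. The step drawn here, read from left to right, is an addition of a carboxylic acid to a carbodiimide over a ring of six, giving the O-acylisourea.

In the carbodiimide, C6 stands at the centre of two double bonds, one to N1 and one to a second nitrogen that carries no label. C6 bears no group other than these two nitrogens. N1 bears a methyl group; the second nitrogen bears a trifluoromethyl group, whose carbon holds three fluorines. The two ends of the unit therefore differ, and N1 is the end that takes up the hydrogen in the drawn product. In the acid, C9 bears a methyl group, a double bond to O4 and a single bond to O3, and O3 carries H3. H3 is the one hydrogen of the acid attached to oxygen; the three others sit on the methyl carbon.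

Two bonds form and one breaks: N1-H3 forms, C6-O4 forms, and O3-H3 breaks. H3 thus passes from O3 to N1, while O4 becomes attached to C6. N1-C6 drops to a single bond, and the bond from C6 to the second nitrogen stays double as drawn. Within the acid part the two oxygens trade roles: C9-O3 rises to a double bond and O4-C9 drops to a single bond. The oxygen that held the hydrogen ends as the carbonyl oxygen, and the former carbonyl oxygen ends as the bridge between C6 and C9.

In the product `C[NH:1]/[C:6](=N/C(F)(F)F)[O:4][C:9](C)=[O:3]`, N1 bears its methyl group and the former H3 and is singly bonded to C6. C6 now carries three heteroatoms: N1, O4 and the doubly bonded second nitrogen, which keeps its trifluoromethyl group. C9 keeps its methyl group, so an acetyl group sits on O4.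

A bond's progress is the share made of its change in Wiberg bond order from end to end of the path; the energies, electronic, in the gas phase, at B3LYP-D3(BJ)/def2-SVP, count from the complex of the two partners. This step's barrier is 12.9 kcal/mol and its reaction energy -16.0 kcal/mol. At the saddle point N1-H3 measures 1.43 Å (bond order 0.32), C6-O4 measures 1.85 Å (bond order 0.40) and O3-H3 measures 1.10 Å (bond order 0.54). 35%: so far, on the mean, the three forming and breaking bonds have come at the saddle point; over 47 steps of the class, computed alike, the median is 48%, and the middle eight tenths run from 43% to 51%: this step lies under the lower end of that span. These steps split at their median reaction energy, -5.9 kcal/mol: the more downhill half has its saddle points at a median of 47%, the other half at 50%: in this class the bonds have come less far at the saddle points of the more downhill steps; this step is of the more downhill half. Three classes, computed alike and ordered by their median reaction energies, each with that median and, behind it, the median of how far the bonds have come at its saddle points: an intramolecular Diels-Alder reaction, 342 steps: -36.4 kcal/mol, 35%; an uncatalysed four-centre hydrosilylation of an imine, 48 steps: -28.6 kcal/mol, 46%; this step's class, 47 steps: -5.9 kcal/mol, 48%. Eight of ten or more of the steps of this step's class keep within 5 points of its median; allow for as much on a next step of the class; less far the more downhill that next step is.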